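What the forecaster had in front of it was a pair of drawings, the list of bonds that change and the method to be used; it had no energy, no distance and no bond order from the calculation. The drawings are these: the reactant `c1cc([C:2]2=[CH:8][CH:9]=[CH:1]C[CH2:7]2)ccn1` and the product `c1cc([C:2]2=[CH:7]C[CH2:1][CH:9]=[CH:8]2)ccn1`. Both are six-membered carbon rings that carry a pyridyl group on C2, and both contain two double bonds next to each other.

Reading the two structures side by side is simple enough. In the reactant, H7 sits on C7, a saturated ring carbon bonded to C2. In the product the same hydrogen sits on C1, at the other end of the chain of unsaturated carbons. H7-C7 breaks and H7-C1 forms. The double bonds move along with the hydrogen. C7-C2 rises to a double bond and C2-C8 drops to a single bond. C8-C9 rises to a double bond and C9-C1 drops to a single bond. The pyridyl group stays on C2 throughout, and one further ring methylene, joined to both C1 and C7, takes no part.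

From this the forecaster reasoned toward a barrier. It pictured one saddle point with the hydrogen shared between the two carbons. The forecaster thought that the pyridyl group should disturb the barrier only modestly, since it is attached to neither of the two carbons that trade the hydrogen. It argued that the shift should be costly in itself, because the hydrogen would have to bridge two ring carbons kept apart by the methylene between them. The ring would have to pucker to bring those two carbons within reach, the forecaster reasoned.

For the look of the saddle point the forecaster compared the two ends. It reasoned that the pyridyl group would be conjugated with the diene in a line in the reactant and only crosswise in the product. The forecaster expected the product to be slightly less stable for that reason. A small difference of that kind should give a nearly symmetric saddle point, the forecaster concluded, and the guess for its position was central. Both distances to the hydrogen were expected to lie close to each other, with the breaking bond guessed marginally longer than the forming one.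

Now to the optimised structures. At the start the hydrogen is bonded normally, with H7-C7 at 1.11 Å at the reactant end of the path. At the saddle point the calculation places H7-C1 at 1.51 Å at the transition state. On this new bond, the forecast of 1.43 Å for H7-C1 came out 0.08 Å too short, which counts as a hit. The old bond is stretched as well, and the geometry has H7-C7 at 1.53 Å. The forecast of 1.47 Å for H7-C7 came out 0.06 Å too short, which counts as a hit.

The next question is how far each bond has changed at that point, and it needs a definition: by bond order is meant the Wiberg bond order in the IAO basis, by charge the IAO charge, at B3LYP-D3(BJ)/def2-SVP. The hydrogen is attached on one side with an H7-C1 bond order of 0.44 at the transition state and on the other with an H7-C7 bond order of 0.43. Counted as progress, H7-C1 has made 47% of its change in bond order, and H7-C7 has made 54% of its change in bond order. Around the ring the carbon skeleton shows a C7-C2 bond order of 1.35 and a C2-C8 bond order of 1.38. The remaining pair comes with a C8-C9 bond order of 1.47 and a C9-C1 bond order of 1.38. For the course of the reaction, the path runs in one stage, and along the path H7-C7 and H7-C1 change together. As to where the saddle point lies between the two ends, the blind forecast that the transition state would be central holds: the transition state is central.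

What remains is the height of the climb. A word on the convention comes before it: barriers are counted from the minimum at the reactant end of the path; unless something else is named they are given in electronic energy, in the gas phase, at PBE0-D3(BJ)/def2-TZVP//B3LYP-D3(BJ)/def2-SVP. The two ends of the path are separated by a reaction energy in electronic energy between the minima at the two ends of the path at PBE0-D3(BJ)/def2-TZVP//B3LYP-D3(BJ)/def2-SVP in the gas phase that comes to 1.7 kcal/mol. To move H7 across the ring, the molecule has to pass a 42.6 kcal/mol barrier in electronic energy above the minimum at the reactant end of the path at PBE0-D3(BJ)/def2-TZVP//B3LYP-D3(BJ)/def2-SVP in the gas phase. Set against that number, the blind forecast of 37.0 kcal/mol for the barrier in electronic energy above the minimum at the reactant end of the path at PBE0-D3(BJ)/def2-TZVP//B3LYP-D3(BJ)/def2-SVP in the gas phase came out 5.6 kcal/mol too low.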